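Exam question: for the step `Cc1cc[c:8](=[O:7])[nH:2]n1.[OH2:3]>>Cc1cc[c:8]([OH:7])[n:2]n1.[OH2:3]`, which bonds change, how far has each come at the transition state, and how high is the barrier?

The frontier orbitals open the answer, once the names are clear: partner A is `Cc1cc[c:8](=[O:7])[nH:2]n1`, which bears H2, N2, O7 and C8, and partner B is `[OH2:3]`, which bears O3 and H3. The calculation places the HOMO of partner A at -6.9 eV at B3LYP-D3(BJ)/ma-def2-SVP (with p functions on hydrogen) and the LUMO of partner A at -2.1 eV at B3LYP-D3(BJ)/ma-def2-SVP (with p functions on hydrogen). Beside them stand the HOMO of partner B at -8.8 eV at B3LYP-D3(BJ)/ma-def2-SVP (with p functions on hydrogen) and the LUMO of partner B at 1.2 eV at B3LYP-D3(BJ)/ma-def2-SVP (with p functions on hydrogen). Which pairing of occupied and empty orbital has the narrower gap? The gap from the HOMO of partner B to the LUMO of partner A at B3LYP-D3(BJ)/ma-def2-SVP (with p functions on hydrogen), 6.8 eV, is smaller than the gap from the HOMO of partner A to the LUMO of partner B at B3LYP-D3(BJ)/ma-def2-SVP (with p functions on hydrogen), 8.1 eV.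

As drawn, from left to right, this step is a tautomerisation by a 1,3-proton shift over one relay molecule.

Now the structures. Partner A is a six-membered ring with two adjacent nitrogens. N2 carries H2 and is bonded to C8, and C8 carries O7 as a carbonyl oxygen. A methyl group sits on the ring carbon next to the second ring nitrogen. Two bonds form and two break: H2-O3 and O7-H3 form, while H2-N2 and O3-H3 break. C8-O7 drops to a single bond.

How long are these four bonds along the path? It starts with H2-N2 at 1.02 Å at the reactant end of the path and O3-H3 at 0.99 Å. The optimised saddle point has 1.28 Å for H2-O3 and 1.13 Å for O7-H3 and 1.24 Å for H2-N2 and 1.34 Å for O3-H3 at the transition state. The path ends with H2-O3 at 0.99 Å at the product end of the path and O7-H3 at 1.00 Å.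

How far has each bond come? The bond orders are of Wiberg's kind, in the IAO basis, at B3LYP-D3(BJ)/ma-def2-SVP (with p functions on hydrogen). For the bonds to H2, H2-O3 has made 48% of its change in bond order at the transition state and H2-N2 has made 46% of its change in bond order. For the bonds to H3, O7-H3 has made 67% of its change in bond order and O3-H3 has made 64% of its change in bond order. Along the path O7-H3 and O3-H3 change together. The four bonds as a set show a synchronicity of 0.89 at the transition state.

Where does the saddle point lie between reactant and product? The saddle point is central, and the path runs in one stage.

How high is the barrier? The level here is ωB97M-V/def2-TZVP//B3LYP-D3(BJ)/ma-def2-SVP (with p functions on hydrogen) in a conductor-like polarizable continuum model of water and the kind of energy electronic energy, save where another is named; a barrier is measured from the separated molecules; the geometries were optimised in that medium too. The calculation gives a 14.0 kcal/mol barrier in electronic energy above the separated molecules at ωB97M-V/def2-TZVP//B3LYP-D3(BJ)/ma-def2-SVP (with p functions on hydrogen) in a conductor-like polarizable continuum model of water.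

What does it cost to bend each partner into shape, and what comes back from their contact? In the calculation, the 22.1 kcal/mol of electronic energy to distort partner A, the 40.8 kcal/mol of electronic energy to distort partner B and the electronic interaction energy of -50.0 kcal/mol between them add up to the barrier of 12.9 kcal/mol in electronic energy above the separated molecules at B3LYP-D3(BJ)/ma-def2-SVP (with p functions on hydrogen) in a conductor-like polarizable continuum model of water.

Where does the step end? The computed answer is a 7.9 kcal/mol reaction energy in electronic energy between the separate, relaxed molecules of the two sides at ωB97M-V/def2-TZVP//B3LYP-D3(BJ)/ma-def2-SVP (with p functions on hydrogen) in a conductor-like polarizable continuum model of water.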